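`[N:5]([CH2:2]CC)([c:7]1scc([n:1]1)-c1ccccc1)[C:8]([c:6]1cccc[cH:4]1)=[O:3]`

Both sides of this step hold the same atoms and the same bonds: a propyl chain, a thiazole ring carrying a phenyl group, and a benzoyl group, all meeting at N5. Here is the drawing: `[N:5]([CH2:2]CC)([c:7]1scc([n:1]1)-c1ccccc1)[C:8]([c:6]1cccc[cH:4]1)=[O:3]`. Start at N5 and walk outward. C2 opens the propyl chain, C7 is the thiazole carbon sitting between the ring sulfur and N1, and C8 is the carbonyl carbon, bonded to O3 and to C6 of the benzoyl phenyl ring, with C4 next to C6 in that ring. The motion is a rotation around the carbon-nitrogen bond in an N-aryl amide. Everything hangs on C8-N5: O3 and the phenyl ring ride on the carbon end, while the propyl chain and the thiazole ride on the nitrogen end. OrbMol v2 (a neural network potential) produced energies and coordinates. The drawing leaves plenty open, and start and end look alike on paper. Which nitrogen substituent faces O3 at each end? How far does C8-N5 stretch on the way up? Does N5 stay level or fold into a pyramid? Do the rings sit still or join in? And what does the trip cost?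

Take the substituents first. At the outset C7 stands on the side of O3, and at the finish C2 does. The torsion O3-C8-N5-C2 moves from about 165° through 77° at the top to about 10°. At the outset the torsion O3-C8-N5-C7 is about 0°, at the top -77°, at the finish about -160°. At the top C7 and C2 straddle the carbonyl plane and lean toward O3. Now the bonds around the axis. C8-N5 runs from 1.38 Å through 1.44 Å at the top to 1.38 Å. C8-C6 is 1.50 Å at the outset, 1.49 Å at the top and 1.50 Å at the finish. Then the nitrogen itself. At the outset the angle sum at N5 is 359°, at the top about 355°, at the finish 359°. Just one of the two ways over the top was calculated. On to the rings. The twist about C8-C6 (zero when flat) goes from about 65° at the outset to about 5° at the top and to about 40° at the finish. The group joined through C8-C6 turns as well. Now the thiazole. The group joined through N5-C7 turns as well. The departure from flat about N5-C7 passes from about 10° at the outset to about 10° at the top and to about 50° at the finish. OrbMol v2 approximates ωB97M-V/def2-TZVPD. Now for the cost. The scale is gas-phase electronic energy, from the starting minimum, unless said otherwise. The forward trip takes a climb of 11.4 kcal/mol in electronic energy to the saddle point. The barrier belongs to one starting conformer. The step ends 1.7 kcal/mol above its start in electronic energy. The ledger also holds a barrier of 9.7 kcal/mol in electronic energy for the way back. Swapping the energy scale gives a barrier of 11.2 kcal/mol in free energy (298 K, one atmosphere, low modes after Grimme). In free energy at 298 K the end lies at 1.5 kcal/mol against the start.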